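Start with me at the reactant end of the path, before any bond has started to change, and look at what is drawn. The step as a whole runs `C[C:2]1=[C:3](CC#N)[C@H:6]2CC[C@@H:5]1[C:1]2=[O:8]>>C[C:2]1=[CH:5]CC[CH:6]=[C:3]1CC#N.[C-:1]#[O+:8]`. The step drawn here, read from left to right, is a cheletropic loss of carbon monoxide from a cyclic ketone to a diene.

What do you have in the reactant, `C[C:2]1=[C:3](CC#N)[C@H:6]2CC[C@@H:5]1[C:1]2=[O:8]`? Take the carbonyl carbon C1, double-bonded to O8. Besides O8, it has two neighbours, C5 and C6, and it forms a one-carbon bridge between them. C5 and C6 are the two bridgehead carbons of a bicyclic skeleton, and each carries one hydrogen. Three links join them: the carbonyl carbon C1, a chain of two methylene carbons, and the two alkene carbons C2 and C3, with C2 bonded to C5 and C3 bonded to C6. Walk the ring that leaves out C1: C5, C2, C3, C6 and the two methylene carbons make a six-membered ring. Bring C1 into the count and you find two five-membered rings as well.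

What sits on the reacting atoms? C2 bears a methyl group. C3 bears a cyanomethyl group, a methylene carbon with the cyano group on its end. C5 stands next to C2, the carbon with the methyl group, and C6 stands next to C3, the carbon with the cyanomethyl group. The two bridgeheads therefore differ in their neighbours.

Now, which bonds change? Two bonds break: C6-C1 and C5-C1. No bond forms between atoms that were apart, and the rest of the change is a change of order. One molecule goes in and two come out. C1 leaves with O8 as carbon monoxide, `[C-:1]#[O+:8]`, and C1-O8 rises to a triple bond. In the ring left behind, C2-C5 rises to a double bond, C6-C3 rises to a double bond, and C3-C2 drops to a single bond.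

What remains is the diene `C[C:2]1=[CH:5]CC[CH:6]=[C:3]1CC#N`. It keeps the six-membered ring of the reactant, with the methyl group on C2, the cyanomethyl group on C3, one hydrogen on each of C5 and C6, and the two methylene carbons between C5 and C6.

At B3LYP-D3(BJ)/def2-SVP in the gas phase: electronic energies, counted from the minimum at the reactant end of the path; a bond's progress is the share made of its change in Wiberg bond order between the path's two ends. The barrier comes to 36.1 kcal/mol, the reaction energy to +8.3 kcal/mol. The saddle point has C6-C1 at 2.10 Å (bond order 0.40) and C5-C1 at 2.07 Å (bond order 0.41). The 333 steps of its class, computed alike, have a median of 58% for how far the two breaking bonds have come at the saddle point, and eight of ten lie between 56% and 60%; here it is 56% on the mean: this step lies at the lower edge of that span, within a point of its end. Cut in two at their median reaction energy, +28.4 kcal/mol, these steps stand so: the less uphill half has its saddle points at a median of 57%, the other half at 58%: within a point of each other: in this class the two halves do not part; this step is of the less uphill half. Its class beside two others computed alike, in the order of their median reaction energies; each gives that median and the median of how far the bonds have come at the saddle points: a retro-Diels-Alder loss of dinitrogen from a 3,6-dihydropyridazine to a diene, 274 steps: -31.5 kcal/mol, 38%; a ring closure of an alpha-diazoimine to a 1,2,3-triazole, 54 steps: -22.4 kcal/mol, 20%; this step's class, 333 steps: +28.4 kcal/mol, 58%. In this step's class the bonds have come within 2 points of the class's median in eight of ten or more of the steps: so much to allow for on a next step of the class.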